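Faced with `FC(F)(F)[C:9]([CH:1]=[CH2:5])=[CH2:3].O=C1OCC[C:4]1=[CH2:2]>>O=C1OCC[C@:4]12[CH2:3][C:9](C(F)(F)F)=[CH:1][CH2:5][CH2:2]2`, the forecaster reasoned that the ester carbonyl next to C4 would polarize the exocyclic double bond and that C2, the bare methylene end, would be the carbon most willing to accept electrons. The step drawn here, read from left to right, is a Diels-Alder reaction. Partner A is `[CH2:5]=[CH:1][C:9](=[CH2:3])C(F)(F)F`, which bears C1, C3, C5 and C9, and partner B is `[CH2:2]=[C:4]1CCOC1=O`, which bears C2 and C4. Two bonds form, C5-C2 and C3-C4, and a six-membered ring closes. C1-C9 rises to a double bond, while C5-C1, C9-C3 and C2-C4 each drop to a single bond. C4 ends as a spiro centre shared by the lactone and the new ring.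

The forecaster argued that C5 would be the less depleted end of the diene because it would lie farther from the trifluoromethyl group. C5-C2 should then reach a typical partly formed length at the transition state. The forecaster reasoned that C3-C4 should stay noticeably longer, since C4 would become a quaternary spiro centre and the electronic match there would be weaker. The forecaster assumed that the trifluoromethyl group would draw density from the diene and the ester from the dienophile, and it concluded that the partners would be poorly matched. Bringing two molecules together should also cost translational and rotational freedom, and the forecaster reasoned that this cost would add to the free-energy barrier. With the bonds still long and the diene partly distorted, the transition state should lie roughly midway, and the forecaster judged it central.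

The calculation locates a saddle point with a single imaginary frequency of 451i cm-1, and the path has a single stage. How high is the climb? What follows is free energy (harmonic, 1 atm) at B3LYP-D3(BJ)/def2-SVP in the gas phase wherever nothing else is named, with each barrier counted from the separated molecules. The first figure for the climb is a 7.5 kcal/mol barrier in electronic energy above the separated molecules at B3LYP-D3(BJ)/def2-SVP in the gas phase. The second figure is a 22.6 kcal/mol barrier in free energy (harmonic, 1 atm) above the separated molecules at B3LYP-D3(BJ)/def2-SVP in the gas phase, and the blind forecast of 27.5 kcal/mol for the barrier in free energy (harmonic, 1 atm) above the separated molecules at B3LYP-D3(BJ)/def2-SVP in the gas phase came out 4.9 kcal/mol too high. On the cost of reshaping the two molecules, the electronic distortion energy of partner B at B3LYP-D3(BJ)/def2-SVP in the gas phase, 10.0 kcal/mol, is smaller than that of partner A, 17.4 kcal/mol. Against that cost stands an electronic interaction energy of -20.0 kcal/mol between the two distorted partners at the transition state at B3LYP-D3(BJ)/def2-SVP in the gas phase. Between the frontier orbitals of the two molecules lie a gap of 5.7 eV from the HOMO of partner A to the LUMO of partner B and a gap of 5.9 eV from the HOMO of partner B to the LUMO of partner A. The whole step comes to a reaction energy of -31.2 kcal/mol in free energy (harmonic, 1 atm) between the separate, relaxed molecules of the two sides at B3LYP-D3(BJ)/def2-SVP in the gas phase.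

What of the geometry? The optimised structure has C5-C2 at 2.13 Å at the transition state, and the forecast of 2.14 Å for C5-C2 came out 0.01 Å too long, which counts as a hit. The other forming bond appears as C3-C4 at 2.43 Å, and the forecast of 2.48 Å for C3-C4 came out 0.05 Å too long, which counts as a hit. For scale, the finished bonds stand at C5-C2 at 1.55 Å at the product end of the path and C3-C4 at 1.56 Å.

How far has the bonding changed? The charges are IAO charges and the bond orders are of Wiberg's kind, in the IAO basis. The new bonds carry a bond order of 0.43 for C5-C2 at the transition state and a bond order of 0.27 for C3-C4. The carbon chain of partner A shows a bond order of 1.32 for C1-C9, a bond order of 1.49 for C5-C1 and a bond order of 1.53 for C9-C3. Partner B contributes a bond order of 1.46 for C2-C4. C5-C2 has made 43% of its change in bond order, and C3-C4 has made 28% of its change in bond order. Across the pair, on average the two forming bonds stand at 35% of their change in bond order. As to the look of the saddle point, the blind forecast that the transition state would be central does not hold: this is an early transition state. On the same geometries the more reliable ωB97M-V/def2-TZVP gives this step an electronic barrier of 14.8 kcal/mol.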